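Which bonds have to change in `NO/[C:1](=[CH:4]/N)[CH3:5].C[CH:6]=[CH2:3]>>C[CH:6]([CH3:3])[CH:4](N)[C:1](ON)=[CH2:5]`, and how high is the barrier of this step?

A carbon-carbon bond forms, a carbon-hydrogen bond forms, a carbon-hydrogen bond breaks, a carbon-carbon single bond becomes a double bond and two carbon-carbon double bonds become single bonds: this step and the other members of its class, steps that start from two molecules, taken from a public data set and computed anew, share this pattern of bonds. Membership goes by the changing bonds and by which of them share an atom, not by what else the molecules bear; the largest member has 10 non-hydrogen atoms.

C3-H5 and C4-C6 are the bonds to be made, and C5-H5 is the bond to be broken. Both molecules are open chains with no formal charge. In the first, a double bond joins C1 and C4. C1 bears an aminooxy group, which is an oxygen linked to an amino group, and also the methyl group C5, whose three hydrogens include H5. C4 bears an amino group and one hydrogen. The second molecule is propene, whose double bond joins C6, bearing a methyl group and one hydrogen, to C3, the methylene end. H5 goes to C3, and C4 goes to C6, the carbon with the methyl group. C1-C5 rises to a double bond, C4-C1 drops to a single bond and C6-C3 drops to a single bond. At the saddle point the reacting atoms form a ring of six atoms: H5, C5, C1, C4, C6 and C3. In the product C5 is a methylene end on C1, C3 is a methyl group on C6, and C4 is a saturated carbon bound to both C1 and C6.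

Gas phase, electronic energies, barriers from the separated molecules; the geometries come from B3LYP-D3(BJ)/def2-SVP. 29.5 kcal/mol at B3LYP-D3(BJ)/def2-SVP, 37.1 kcal/mol at ωB97M-V/def2-TZVP: this step's barrier moves by +7.6 kcal/mol between the two. The 41 steps of its class computed alike show +8.4 kcal/mol in the median for that change, eight of ten between +7.5 kcal/mol and +10.1 kcal/mol: this step lies inside that span. For a next step of this class computed alike, add the class's median to its barrier at B3LYP-D3(BJ)/def2-SVP and allow 1.7 kcal/mol either way for the barrier at ωB97M-V/def2-TZVP: it held in eight of ten or more of these steps. If nothing is added, this step's barrier at B3LYP-D3(BJ)/def2-SVP is 7.6 kcal/mol off the one at ωB97M-V/def2-TZVP; adding the median gives 37.9 kcal/mol and leaves 0.8 kcal/mol: within the allowance. The 41 steps counted include this step.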